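What does this step gain? That was the first thought on seeing the structures: `CO[C:7]([O:4][CH2:3][C:5](OC(C)(C)C)=[CH2:1])=[S:8]>>CO[C:7](=[O:4])[S:8][CH2:1][C:5](OC(C)(C)C)=[CH2:3]`. The step drawn here, read from left to right, is a concerted [3,3] rearrangement of an O-allylic thiono compound to the S-allylic thiolo compound. As drawn, S8-C1 forms and O4-C3 breaks. S8-C7 drops to a single bond and C7-O4 rises to a double bond. On the other side of the ring of atoms, C5-C1 drops to a single bond and C3-C5 rises to a double bond.

The forecaster reasoned that a carbon-oxygen double bond would be much more stable than a carbon-sulfur double bond. It reasoned that the S-allyl linkage would replace the O-allyl linkage with small loss. The step should therefore run clearly downhill. From such a driving force one would expect an early transition state. The breaking bond should be only modestly stretched, and the forming bond should still be long. The forecaster argued that large and soft sulfur could begin bonding to C1 at considerable distance. The tert-butoxy group on C5 was thought to stabilise the partial positive character developing on the allyl unit as the carbon-oxygen bond loosened, which is probably mistaken, since a donor on the middle carbon of an allyl unit cannot share that charge by resonance. The methoxy group on C7 was thought to make S8 more nucleophilic. The forecaster concluded that both groups should bring the barrier down somewhat from that of an unsubstituted allyl system.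

What has to be known next is what sort of saddle point joins the two ends. The optimised structure has a single imaginary frequency of 366i cm-1, and the path has a single stage.

Before any height can be judged, the ruler has to be fixed: barriers are counted from the minimum at the reactant end of the path; unless something else is named they are given in electronic energy, in the gas phase, at ωB97M-V/def2-TZVP//B3LYP-D3(BJ)/def2-SVP. The transition state computed for this step is a chair. How do the two ends of the path compare? The calculation has a -12.2 kcal/mol reaction energy in electronic energy between the minima at the two ends of the path at ωB97M-V/def2-TZVP//B3LYP-D3(BJ)/def2-SVP in the gas phase. And how high is the climb between them? On the geometries optimised at B3LYP-D3(BJ)/def2-SVP, the saddle point's and those of the minima on both sides, the barrier in electronic energy above the minimum at the reactant end of the path in the gas phase comes to 28.1 kcal/mol at B3LYP-D3(BJ)/def2-SVP, 25.3 kcal/mol at B3LYP-D3(BJ)/def2-TZVP, 31.5 kcal/mol at PBE0-D3(BJ)/def2-SVP, 29.1 kcal/mol at PBE0-D3(BJ)/def2-TZVP and 33.4 kcal/mol at ωB97M-V/def2-TZVP. The blind forecast of 26.0 kcal/mol for the barrier in electronic energy above the minimum at the reactant end of the path at ωB97M-V/def2-TZVP//B3LYP-D3(BJ)/def2-SVP in the gas phase was 7.4 kcal/mol too low.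

Now the geometry, beginning with the bond being made. A distance at the saddle point means something only beside a reference, and for S8-C1 the reference is the finished bond. The calculation pairs an S8-C1 distance of 1.84 Å at the product end of the path with an S8-C1 distance of 2.61 Å at the transition state. The forecast of 2.55 Å for S8-C1 was 0.06 Å too short, which counts as a hit.

What of the bond being broken? Here the reference lies at the other end, and the optimised structures pair an O4-C3 distance of 1.44 Å at the reactant end of the path with an O4-C3 distance of 1.98 Å at the transition state. The forecast of 2.05 Å for O4-C3 was 0.07 Å too long, which counts as a hit. Which of the two bonds carries the motion across the saddle point? Of the stretching of the two forming and breaking bonds in the imaginary mode, O4-C3 makes up 72%.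

Next comes a second measure: bond orders are Wiberg bond orders in the IAO basis and charges are IAO charges, at B3LYP-D3(BJ)/def2-SVP. The two bonds in question stand at an S8-C1 bond order of 0.28 at the transition state and an O4-C3 bond order of 0.36. What about the rest of the ring? At C7 the saddle point has a C7-O4 bond order of 1.45 beside an S8-C7 bond order of 1.33. Across C5 it has a C3-C5 bond order of 1.32 beside a C5-C1 bond order of 1.47.

How far is that, counted from one end of the path to the other? S8-C1 has made 29% of its change in bond order, and O4-C3 has made 60% of its change in bond order. On average the two forming and breaking bonds stand at 44% of their change in bond order. Where, then, does the saddle point stand on the path? The blind forecast that the transition state would be early does not hold: the saddle point is central.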